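What could the forecaster see, and what was hidden from it? It had the two structures, `O=[CH:8][C@H:6](O)[C:4](O)=[C:3]=[O:9]` and `O=[CH:8][C:3](=[O:9])/[C:4](O)=[CH:6]/O`, the list of bonds that change, and the method and medium. It had no energy, no distance and no bond order from the calculation.

The drawn structures already say what has to happen. The formyl carbon C8 sits on C6, the carbon that also carries a hydroxyl group. In the product it sits on C3, the central carbon of the ketene unit. C6-C8 breaks and C8-C3 forms. C6-C4 rises to a double bond, and C4-C3 drops to a single bond.

The forecaster pictured the formyl group bridging its old and its new carbon, with both partial bonds expected to be stretched. It reasoned that the hydroxyl group on C6 should help the departing end and that C3 should welcome the incoming carbon. It argued, against that, that a formyl carbon should be a poor migrating group (a mistake, since formyl is among the best migrating carbon groups in sigmatropic shifts) and that such a shift of a carbon group would need heavy distortion before the new bond pays back. On the lengths, the forecaster expected the breaking bond to be stretched less than the forming bond remained open. The forecaster judged that the bridged arrangement, set against a release of energy, should put the transition state midway, and its guess was central.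

What must be known first? The geometry at the saddle point. For the forming bond, the optimised structure has a C8-C3 distance of 1.98 Å at the transition state, against a C8-C3 distance of 1.52 Å at the product end of the path. The blind forecast of 2.00 Å for C8-C3 at the transition state was 0.02 Å too long, which counts as a hit. And the bond that is given up? It starts from a C6-C8 distance of 1.52 Å at the reactant end of the path, and the saddle point shows a C6-C8 distance of 2.04 Å at the transition state. On this distance, the forecast of 1.85 Å for C6-C8 was 0.19 Å too short.

Distances alone do not say how much bonding is left, and a second measure is needed. Its definition: bond orders are Wiberg bond orders in the IAO basis and charges are IAO charges, at B3LYP-D3(BJ)/def2-SVP. By that measure the saddle point has C8-C3 with a bond order of 0.38 at the transition state and C6-C8 with a bond order of 0.41. How far along is the change as a whole? The two forming and breaking bonds have made 49% of their change in bond order on average. As to where the saddle point lies on the path, the blind forecast that the transition state would be central holds: the transition state is central. Does anything interrupt the shift? The path runs in one stage.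

That leaves the height of the climb, and a height means nothing until its convention is fixed. Here energies are given in electronic energy at ωB97M-V/def2-TZVP//B3LYP-D3(BJ)/def2-SVP in the gas phase, unless something else is named, and a barrier is counted from the minimum at the reactant end of the path. Does the answer depend on the functional? At the method of the geometry itself, the step has a barrier of 45.9 kcal/mol in electronic energy above the minimum at the reactant end of the path at B3LYP-D3(BJ)/def2-SVP in the gas phase. A second functional on the same geometries yields a barrier of 52.0 kcal/mol in electronic energy above the minimum at the reactant end of the path at M06-2X/def2-TZVP//B3LYP-D3(BJ)/def2-SVP in the gas phase. The value to be judged is a barrier of 51.4 kcal/mol in electronic energy above the minimum at the reactant end of the path at ωB97M-V/def2-TZVP//B3LYP-D3(BJ)/def2-SVP in the gas phase. Set against it, the blind forecast of 38.0 kcal/mol for the barrier in electronic energy above the minimum at the reactant end of the path at ωB97M-V/def2-TZVP//B3LYP-D3(BJ)/def2-SVP in the gas phase was 13.4 kcal/mol too low.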